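Which bonds have to be made and broken, and between which labelled atoms, in `COC(OC)c1cc[c:2](-[c:3]2[n:6][o:9][c:5](=O)[o:8]2)cc1>>COC(OC)c1cc[c:2]([N:6]=[C:3]=[O:8])cc1.O=[C:5]=[O:9]`?

As drawn, from left to right, this step is a loss of carbon dioxide from a dioxazolone to an isocyanate (the Lossen type).

One bond forms and three break. C2-N6 is the new bond, while C2-C3, N6-O9 and C5-O8 are lost. Two of the remaining bonds change their order: C3-O8 rises to a double bond, and O9-C5 rises to a double bond.

What is the reactant? The molecule `COC(OC)c1cc[c:2](-[c:3]2[n:6][o:9][c:5](=O)[o:8]2)cc1` is a benzene ring with two groups at opposite ring positions. One is the dimethoxymethyl group, a carbon that bears one hydrogen and two methoxy groups. None of its bonds stands among those that change. The other is the dioxazolone ring, attached through the benzene carbon C2 to the ring carbon C3.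

How is that five-membered ring built? Its atoms run C3, N6, O9, C5, O8, and O8 closes the ring back to C3. It holds two carbons, two oxygens and one nitrogen, and two of its heteroatoms, O9 and N6, are joined directly to each other.

What sits at each reacting atom? C3 bears the benzene ring and has N6 and O8 as its ring neighbours. N6 bears no substituent, only its ring neighbours C3 and O9. C5 stands between the two ring oxygens O8 and O9 and carries a carbonyl oxygen that bears no label. C2 is a carbon of the benzene ring, with two ring carbons beside it.

What is new in the products? The five-membered ring is gone. In `COC(OC)c1cc[c:2]([N:6]=[C:3]=[O:8])cc1`, C2 bears N6 in place of C3, and C3 now stands at the centre of an open isocyanate chain, between N6 and O8. The second product, `O=[C:5]=[O:9]`, is C5 with its carbonyl oxygen and O9.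

B3LYP-D3(BJ)/def2-SVP for energies, geometries and harmonic frequencies alike, an ideal gas at 298.15 K and 1 atm; in this class one molecule passes through the saddle point, and barriers count from the reactant at its lowest located minimum. From electronic to Gibbs free energy a barrier adds three changes: zero-point energy, thermal enthalpy, and entropy times minus the temperature. The barrier goes from 42.1 kcal/mol in electronic energy to 37.1 kcal/mol in free energy: by -5.0 kcal/mol. One molecule keeps its translation and nearly all its rotation: the entropy term alone comes to -2.5 kcal/mol. Over 233 counted reactions of the class: a median of -4.2 kcal/mol, -4.8 kcal/mol to -3.7 kcal/mol for four in five; here it lies under that range. Taking 4.2 kcal/mol off the electronic barrier of each of these reactions gave the one in free energy to within 0.6 kcal/mol in at least four cases in five: the margin to keep. For this reaction the median correction gives 37.9 kcal/mol, the computed barrier 37.1 kcal/mol: a gap of 0.8 kcal/mol, outside the margin.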